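`CC[C:6]1=[C:5](OC)[CH2:1][S:7](=O)(=O)[CH2:3]1>>CC[C:6]([C:5](OC)=[CH2:1])=[CH2:3].O=[S:7]=O`

`COC(=O)[C:6]1=[C:5](OC)[CH2:1][S:7](=O)(=O)[CH2:3]1>>COC(=O)[C:6]([C:5](OC)=[CH2:1])=[CH2:3].O=[S:7]=O`

As drawn, from left to right, either reaction is a cheletropic loss of sulfur dioxide from a 3-sulfolene to a diene.

What stays the same in the ethyl member and the methoxycarbonyl member is the ring: five atoms, four of them carbon and one a sulfur that carries two oxygen atoms as a sulfone. Within that ring, S7 is bonded to the two methylene carbons, C1 and C3. C1 is joined to C5, C3 is joined to C6, and C5 and C6 share the ring's carbon-carbon double bond. C5 carries a methoxy group in both members.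

In each reaction two bonds break, C1-S7 and C3-S7, and the ring opens as the sulfur leaves. C1-C5 rises to a double bond, C6-C3 rises to a double bond, and C5-C6 drops to a single bond.

The one group that is changed stands on C6: an ethyl group in the ethyl member, a methoxycarbonyl group in the methoxycarbonyl member. C6 keeps its neighbours, but its bonds to C5 and C3 both change order, and it is directly bonded to C3, an atom that loses its bond to sulfur.

Each reaction gives sulfur dioxide, made up of S7 and its two oxygen atoms, and an open-chain diene running C1, C5, C6, C3, with the methoxy group on C5 and the changed group on C6.

A barrier means, for both members, the height above the reactant at its lowest located minimum; every barrier below is an electronic energy in the gas phase; no lower barrier is named where the two lie within 1.0 kcal/mol; both levels use one set of geometries, optimised at B3LYP-D3(BJ)/def2-SVP.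

The barriers at B3LYP/def2-SVP are 17.7 kcal/mol for the ethyl member and 20.1 kcal/mol for the methoxycarbonyl member: the ethyl member has the lower barrier, by 2.4 kcal/mol.

At B3LYP-D3(BJ)/def2-SVP the barrier is 16.7 kcal/mol for the ethyl member and 20.0 kcal/mol for the methoxycarbonyl member: the two lie 3.3 kcal/mol apart, and the ethyl member has the lower barrier.

From B3LYP/def2-SVP to B3LYP-D3(BJ)/def2-SVP the ethyl member's barrier moves by -1.0 kcal/mol and the methoxycarbonyl member's by -0.1 kcal/mol; the gap between the two, counted as the methoxycarbonyl member's barrier less the ethyl member's, changes from +2.4 kcal/mol to +3.3 kcal/mol, by 0.9 kcal/mol.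

With 438 pairs of 294 reactions of this class counted, 0.6 kcal/mol is the median size of a barrier's move and 0.5 kcal/mol that of a gap's; eight of ten gaps move by 1.1 kcal/mol or less; of the 287 pairs whose gap is called at B3LYP/def2-SVP, the order at B3LYP-D3(BJ)/def2-SVP is the same in 233, the reverse in none and too close to call in 54; the count takes in this pair too.

Where a further pair of the class comes in, the gap at B3LYP-D3(BJ)/def2-SVP is usually found within 1.1 kcal/mol of the gap at B3LYP/def2-SVP; against a gap's 0.5 kcal/mol, a barrier's own median move is 0.6 kcal/mol: more, but not twice as much; the 1.1 kcal/mol comes from the spread of the gaps' moves and says nothing of the error of either level.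

The gap of this pair moves by 0.9 kcal/mol, which lies within the 1.1 kcal/mol that covers eight cases of ten; the ethyl member has the lower barrier at B3LYP/def2-SVP and at B3LYP-D3(BJ)/def2-SVP alike: the order holds.

How often such an estimate holds was counted on some computed cases of the class; for further cases it may hold less often.

Outside that comparison, on the same geometries, the more reliable ωB97M-V/def2-TZVP gives barriers of 31.0 kcal/mol for the ethyl member and 33.6 kcal/mol for the methoxycarbonyl member.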